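Question: for the addition of water to the four-membered ring ketone `C[C:8]1(C)NC(N)[C:4]1=O`, giving `C[CH:8](C)NC(N)[C:4](=O)[OH:3]`, how close did a forecast made from the structures alone come to the calculation?

The forecaster could see the two reactants, the single product, and the list of four bonds that change. It could see that C8-H3 forms, C4-O3 forms, O3-H3 breaks and C8-C4 breaks, and that the four reacting atoms make a ring of four. It had the method and the medium. It had no energy, no distance and no bond order from the calculation.

From the drawn structures anyone can read the following. C4 is the carbonyl carbon of the ring. C8 is the ring carbon that carries two methyl groups. In the product C4 belongs to a carboxylic acid group, and C8 is the central carbon of an isopropyl group on nitrogen.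

The forecaster reasoned that a four-centre arrangement would give poor orbital overlap. It thought that moving a hydrogen from oxygen to carbon while a carbon-carbon bond is cleaved should be intrinsically costly with a neutral water molecule. The forecaster argued that opening the small ring would take something off this cost, and it expected the barrier to stay large all the same. The forecaster judged the open-chain acid to be much more stable than ring plus water, so it expected a transition state that would not be late and guessed a central one. For C4-O3 it expected a distance beyond that of a normal carbon-oxygen single bond. For O3-H3 it expected a bond stretched noticeably but not broken.

Now the saddle point of the calculation. Its geometry has lengths of 1.57 Å for C8-H3 and 1.72 Å for C4-O3 and 1.15 Å for O3-H3 and 2.12 Å for C8-C4 at the transition state. A word on definitions: the bond orders are of Wiberg's kind, in the IAO basis and the charges are IAO charges, at B3LYP-D3(BJ)/def2-SVP on the data set's geometries. On the two bonds that form, the bond order of C4-O3 at the transition state, 0.54, is larger than that of C8-H3, 0.27. On the two bonds that break, the bond order of C8-C4 at the transition state, 0.32, is smaller than that of O3-H3, 0.49. Measured as shares of change, C8-C4 stands at 66% of its change in bond order at the transition state, and C8-H3 stands at 30% of its change in bond order. For the other two bonds, C4-O3 stands at 48% of its change in bond order, and O3-H3 stands at 45% of its change in bond order. For the set of four, on average the four forming and breaking bonds stand at 47% of their change in bond order. The calculation also gives a synchronicity of 0.86 at the transition state.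

The energies come next, under one convention: unless something else is named, an energy here is an electronic energy at B3LYP-D3/TZVP in the gas phase, and a barrier is counted from the separate reactants, each as the data set optimised it on its own. The RGD1 data set gives the energies, at B3LYP-D3/TZVP; ours, on the set's geometries, are the bond orders and charges, at B3LYP-D3(BJ)/def2-SVP; the set assigned the saddle point to this reaction with a trained classifier, and it reports no path followed from it at a DFT level. The calculation gives a 50.4 kcal/mol barrier in electronic energy at B3LYP-D3/TZVP in the gas phase (above the separate reactants, each as the data set optimised it on its own). For the reaction as written it gives a -34.6 kcal/mol reaction energy in electronic energy at B3LYP-D3/TZVP in the gas phase (between the molecules of the two sides, each as the data set optimised it on its own). For the way back it gives an 85.0 kcal/mol reverse barrier in electronic energy at B3LYP-D3/TZVP in the gas phase (above the product as the data set optimised it on its own).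

The verdicts, item by item. On the barrier: the blind forecast of 58.0 kcal/mol for the barrier in electronic energy at B3LYP-D3/TZVP in the gas phase (above the separate reactants, each as the data set optimised it on its own) was 7.6 kcal/mol too high. On the position of the transition state: the blind forecast that the transition state would be central holds: this is a central transition state. On the carbon-oxygen distance: the blind forecast of 1.65 Å for C4-O3 at the transition state was 0.07 Å too short, which counts as a hit. On the oxygen-hydrogen distance: the forecast of 1.30 Å for O3-H3 was 0.15 Å too long, which counts as a hit.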